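A: Take the step as drawn: `[C@H]1(N(CCCC1)Cc1[c:6]([O-:8])c2cccc(Cl)c2nc1C)C.[CH3:1][Br:2]>>C1CCN([C@@H](C)C1)Cc1[c:6]([O:8][CH3:1])c2cccc(c2nc1C)Cl.[Br-:2]`. O8 carries a formal negative charge and sits on the ring carbon C6. One ring neighbour of C6 bears a methylene group joined to the nitrogen of a saturated ring, and that ring carries a methyl group.

B: And the other partner?

A: C1 is a methyl carbon, with three hydrogens and Br2 on it.

B: Which bonds have to change?

A: The drawing shows a halide displacement at carbon by an aryloxide. In the product O8-C1 is a new bond, C1-Br2 is lost, and Br2 stands alone as bromide.

B: How high is the saddle point, then, and can one number say it? Which kind of energy, and counted from where?

A: Here is the convention for the numbers: gas-phase electronic energy is meant, counted from the isolated molecules, except where stated. The energies and geometries are those of a neural network potential named OrbMol v2. On that convention, this step has a barrier that comes to 7.5 kcal/mol above the separated molecules, in electronic energy. The path started from a single initial conformer.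

B: That is the bare electronic energy. Which kind comes next?

A: In the calculation this step has a barrier that comes to 19.6 kcal/mol above the separate molecules, in free energy (298 K, 1 atm, low modes after Grimme). The barrier measured from the separated molecules grows by 12.1 kcal/mol as free energy takes the place of electronic energy.

B: What does the treatment of low modes after Grimme do?

A: Each vibration's entropy is placed between that of a harmonic oscillator and that of a free rotor, the softer vibrations lying nearer the rotor, while zero-point energy and enthalpy stay harmonic.

B: Now the zero. The two partners also form a minimum with each other. What does the count from there give?

A: Back in electronic energy, the same saddle point has a barrier that comes to 16.5 kcal/mol above the complex of both partners, in electronic energy. From the complex of the two partners the electronic barrier is 9.0 kcal/mol higher than from the isolated molecules.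

B: And in free energy?

A: There the step has a barrier that comes to 17.9 kcal/mol above the complex of both partners, in free energy. The potential was built to copy ωB97M-V in def2-TZVPD.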